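Take the rearrangement `CC1N[C:2](=O)[N:9](C)[N:4]=[CH:6]1>>CC1N[C:2](=O)[CH:6]1/[N:4]=[N:9]/C`. How high is the barrier of this step, and what is its reaction energy? What follows is electronic energy at B3LYP-D3/TZVP in the gas phase wherever nothing else is named, with each barrier counted from the reactant as the data set optimised it on its own. The energies are the RGD1 data set's own, at B3LYP-D3/TZVP; the set assigned the saddle point to this reaction with a trained classifier and reports no path followed from it at a DFT level; bond orders and charges are ours, at B3LYP-D3(BJ)/def2-SVP on the data set's geometries.

What do the drawn structures say? The reactant `CC1[CH:6]=[N:4][N:9](C)[C:2](=O)N1` is a six-membered ring. In it the carbonyl carbon C2 is bonded to a ring nitrogen that carries a hydrogen and to N9, which carries a methyl group. N9 is bonded to N4, and N4 is doubly bonded to C6. C6 is bonded to the ring carbon that bears the other methyl group. The product `C/[N:9]=[N:4]/[CH:6]1[C:2](=O)NC1C` is a four-membered ring that holds C2, its neighbouring nitrogen, the methyl-bearing carbon and C6. N4 and N9 now stand outside the ring, as a chain attached to C6.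

Which bonds must change? C2-C6 forms. N9-C2 breaks. N9-N4 rises to a double bond, and C6-N4 drops to a single bond. The carbonyl carbon thus exchanges N9 for C6 as its partner, and the ring has two members fewer in the product.

What kind of transition state does this ask for? The four reacting atoms C2, N9, N4 and C6 form a ring of four atoms at the saddle point. How long are the two bonds to C2 there? The calculation gives C2-C6 at 2.11 Å and N9-C2 at 1.90 Å at the transition state.

How much bonding do these contacts hold? Here charges are IAO charges and bond orders are Wiberg bond orders in the IAO basis, at B3LYP-D3(BJ)/def2-SVP on the data set's geometries. The calculation gives a bond order of 0.38 for C2-C6 at the transition state and a bond order of 0.45 for N9-C2. On the share of change of each: C2-C6 has made 42% of its change in bond order, and N9-C2 has made 59% of its change in bond order.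

What has become of the two bonds between them in the four-atom ring? The calculation gives a bond order of 1.67 for N9-N4 and a bond order of 1.22 for C6-N4.

Where does the saddle point stand between the two sides? Here on average the two forming and breaking bonds stand at 50% of their change in bond order, and this is a central transition state.

How is charge distributed over the carbon that changes partners and the two atoms it is bonded to in turn? The calculation finds C2 with a charge of 0.44 e at the transition state, N9 with a charge of -0.04 e and C6 with a charge of -0.22 e.

How high is the climb to a saddle point in which C2 is held by two partial bonds? The calculation gives a barrier of 76.0 kcal/mol in electronic energy at B3LYP-D3/TZVP in the gas phase (above the reactant as the data set optimised it on its own).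

How does the four-membered ring with its outside nitrogen-nitrogen double bond compare in energy with the six-membered ring? The calculation gives a reaction energy of 30.2 kcal/mol in electronic energy at B3LYP-D3/TZVP in the gas phase (between the molecules of the two sides, each as the data set optimised it on its own).

What does the way back cost? The calculation gives a 45.8 kcal/mol reverse barrier in electronic energy at B3LYP-D3/TZVP in the gas phase (above the product as the data set optimised it on its own).

In short: a barrier of 76.0 kcal/mol in electronic energy at B3LYP-D3/TZVP in the gas phase (above the reactant as the data set optimised it on its own); a reaction energy of 30.2 kcal/mol in electronic energy at B3LYP-D3/TZVP in the gas phase (between the molecules of the two sides, each as the data set optimised it on its own).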